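Begin at the reactant end of the path, before any bond has started to change. You have two molecules side by side, and the reaction as drawn, with labels on the reacting atoms, is `CC(C)C[C:3](=[O:10])[CH:9]=[C:1]=[O:4].[CH:2]#[CH:6]>>CC(C)C[c:3]1[o:10][cH:2][cH:6][c:1](=[O:4])[cH:9]1`. The step drawn here, read from left to right, is a [4+2] cycloaddition of an alpha-oxoketene with an alkyne to a 4H-pyran-4-one.

Now take the partners one at a time. What is the molecule on the left? It is the alpha-oxoketene `CC(C)C[C:3](=[O:10])[CH:9]=[C:1]=[O:4]`. Walk along its reacting atoms: O10 is double-bonded to C3, C3 is single-bonded to C9, C9 is double-bonded to C1, and C1 is double-bonded to O4. The four atoms O10, C3, C9 and C1 form a chain, and O4 stands outside that chain, on C1. What sits on these atoms? C3 carries the isobutyl group, joined through its methylene carbon. C9 carries one hydrogen. C1 carries no hydrogen: its only neighbours are C9 and O4.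

And the other partner? It is the alkyne `[CH:2]#[CH:6]`, the plainest one there is. C2 and C6 are joined by a triple bond, and each carries one hydrogen and nothing else.

Which bonds have to form? Look at the two ends of the chain, O10 and C1, and then at the product `CC(C)C[c:3]1[cH:9][c:1](=[O:4])[cH:6][cH:2][o:10]1`. O10-C2 forms, and C1-C6 forms. That makes two new bonds, one carbon-oxygen and one carbon-carbon, and each end of the alkyne gets one of them. Count around the product and you pass O10, C2, C6, C1, C9 and C3, so a ring of six atoms closes, with one oxygen in it.

What happens to the bonds already there? No bond breaks in this step. O10-C3 drops to a single bond. C3-C9 rises to a double bond. C9-C1 drops to a single bond. C2-C6 goes from the triple bond of the alkyne to a double bond.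

Where does everything end up? The isobutyl group stays on C3, which is now the ring carbon next to the ring oxygen O10. C9 keeps its hydrogen and stands between C3 and C1. O4 stays on C1 as the carbonyl oxygen of the ring. C2 and C6 each keep their hydrogen, with C2 next to O10 and C6 next to C1.

A bond's progress is the share made of its change in Wiberg bond order from end to end of the path; the energies, electronic, in the gas phase, at B3LYP-D3(BJ)/def2-SVP, count from the complex of the two partners. 20.0 kcal/mol is the barrier, -58.8 kcal/mol the reaction energy. The saddle point in numbers: O10-C2 2.17 Å (bond order 0.20) and C1-C6 2.11 Å (bond order 0.31). On the mean the two forming bonds have come 23% of their way at the saddle point; the 244 steps of its class computed alike show a median of 24%, eight of ten between 15% and 27%: this step lies inside that span. Cut in two at their median reaction energy, -58.4 kcal/mol, these steps part so: the more downhill half has its saddle points at a median of 23%, the other half at 25%: in this class the bonds have come less far at the saddle points of the more downhill steps; this step is of the more downhill half. Beside two other classes computed alike, from the most downhill on, each with its median reaction energy and the median of how far the bonds have come at its saddle points: this step's class, 244 steps: -58.4 kcal/mol, 24%; a 1,3-dipolar cycloaddition of an azimine to an alkene, 202 steps: -29.3 kcal/mol, 39%; a Cope rearrangement, 509 steps: -2.0 kcal/mol, 49%. Of every 100 steps of this step's class 0 have the bond in O10-C2's place further along at the saddle point, 67 the one in C1-C6's place, and in 33 the two are level or no call can be made; for this step no call can be made. A next step of this step's class has 9 points to allow for around the class's median: eight of ten or more of its steps keep within that; less far the more downhill that next step is.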